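`C[NH:8][C@H:3](N)[CH:2](C)C`

Student: What does it take for this amine to lose propane, and how high is the climb?

Tutor: Start with what is drawn. C3 carries an amino group, one hydrogen, N8 and C2. N8 bears a methyl group and H8, and C2 bears two methyl groups and one hydrogen of its own. The reaction as drawn is `C[NH:8][C@H:3](N)[CH:2](C)C>>C/[N:8]=[CH:3]/N.C[CH2:2]C`. C3-C2 breaks and N8-H8 breaks. C2-H8 forms, and C3-N8 rises to a double bond. So H8 moves from N8 to C2, and the reacting atoms form a ring of four atoms at the transition state. Two molecules leave this step: `C/N=C/N` and `CCC`.

Now reason from those structures alone, as a forecaster would. The forecaster reasoned that both nitrogens on C3 would share the positive charge as C3-C2 stretched. It thought that C2 would be a poor acceptor of negative charge. It expected C3-C2 to give way ahead of C2-H8, with H8 arriving afterwards from a more acidic nitrogen. The forecaster pictured the path in two stages. The forecaster expected the transition state to be late. The forecaster reasoned that the ring of four atoms and the carbon-carbon bond that must break would fix the height of the barrier.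

Now we can turn to the calculation. Unless something else is named, an energy here is an electronic energy at B3LYP-D3(BJ)/def2-SVP in the gas phase, and a barrier is counted from the minimum at the reactant end of the path. The bond orders are of Wiberg's kind, in the IAO basis. Keep your eye on C3-C2, C2-H8 and N8-H8 as we go along the path. At 52% of the stretch of the path in which the bonds change the electronic energy at B3LYP-D3(BJ)/def2-SVP in the gas phase is 65.3 kcal/mol above the minimum at the reactant end of the path, with C2-H8 at 2.04 Å (bond order 0.01), N8-H8 at 1.01 Å (0.86), C3-C2 at 2.32 Å (0.62).

Where does the transition state lie? The transition state comes at 75% of the stretch of the path in which the bonds change. The blind forecast that the transition state would be late does not hold: the three forming and breaking bonds have made 52% of their change in bond order at the transition state, on average: by that measure (under 40% early, over 60% late) it is central; where it lies on the way, in per cent of the stretch, is another measure.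

How high is that transition state? The calculation gives a barrier of 95.3 kcal/mol in electronic energy above the minimum at the reactant end of the path at ωB97M-V/def2-TZVP//B3LYP-D3(BJ)/def2-SVP in the gas phase. Beside it stands a barrier of 89.9 kcal/mol in electronic energy above the minimum at the reactant end of the path at B3LYP-D3(BJ)/def2-SVP in the gas phase. The blind forecast of 62.0 kcal/mol for the barrier in electronic energy above the minimum at the reactant end of the path at B3LYP-D3(BJ)/def2-SVP in the gas phase was 27.9 kcal/mol too low.

Do the bonds change together or one after the other? C3-C2 is half changed at 65% of the stretch of the path in which the bonds change, N8-H8 is half changed at 74% of that stretch, and C2-H8 is half changed at 81% of that stretch. The blind forecast that C3-C2 would change before C2-H8 along the path has the numbers leaning its way: they put C3-C2 ahead, though not by enough on every measure for a firm call. On the shape of the path: the forecast that the path would run in two stages does not hold: the path has a single stage.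

Now look once more at C2-H8 and N8-H8, with C3-C2 beside them. At 100% of the stretch of the path in which the bonds change the electronic energy at B3LYP-D3(BJ)/def2-SVP in the gas phase is 45.4 kcal/mol above the minimum at the reactant end of the path, with C2-H8 at 1.06 Å (bond order 0.82), N8-H8 at 1.74 Å (0.03), C3-C2 at 2.43 Å (0.01). At 100% of that stretch the path is not yet at its end: the energy there lies 43.3 kcal/mol above the minimum at the product end of the path. For the whole step, the calculation finds a 2.1 kcal/mol reaction energy in electronic energy between the minima at the two ends of the path at B3LYP-D3(BJ)/def2-SVP in the gas phase.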